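Which bonds have to be made and broken in `C=CC[N+:1](=[CH2:4])[O-:2].C1[CH:6]=[CH:9]1>>C=CC[N:1]1[CH2:4][C@@H:6]2C[C@@H:9]2[O:2]1`? C4-C6 forms and O2-C9 forms, and those two are the new bonds of the step. C4-N1 drops to a single bond, and C6-C9 drops to a single bond. Nothing in the drawing breaks outright: every pair of atoms bonded on the left stays bonded on the right.

Now look at the partners. You have the nitrone `C=CC[N+:1](=[CH2:4])[O-:2]`, in which N1 carries the formal positive charge, O2 the formal negative charge, and C4 is a methylene end, double-bonded to N1. N1 also bears an allyl group, whose carbon-carbon double bond has no label and stands unchanged in the product. Facing it you have cyclopropene, `[CH:9]1=[CH:6]C1`: a three-membered ring in which C6 and C9 share the double bond, and each of them is joined to the ring's methylene carbon.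

Which alkene carbon takes which end? C6 and C9 are alike as drawn, each with one hydrogen, so both ways of joining give the same connectivity. Here C4 goes to C6 and O2 goes to C9.

Count the bonds at those ends for yourself. On the left C4 has a double bond to N1 and two hydrogens; on the right it has single bonds to N1 and C6 and keeps its two hydrogens. O2 has one bond on the left, to N1, and two on the right, to N1 and C9.

What comes out? The product `C=CC[N:1]1[CH2:4][C@@H:6]2C[C@@H:9]2[O:2]1` is neutral as drawn, with no formal charge on N1 or O2. N1, C4, C6, C9 and O2 close a ring, and that ring shares C6-C9 with the three-membered ring, which keeps its methylene carbon. At the transition state the reacting atoms form a ring of five atoms, and its shape is endo. How high is the climb to that transition state?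

Each number in a solvent rests on single points at the gas-phase geometries, in electronic energy at B3LYP-D3(BJ)/def2-SVP, and is set against the gas phase; the barrier is counted from the complex of the two partners; up to 0.5 kcal/mol counts as about the same. The calculation gives a barrier of 7.2 kcal/mol in the gas phase. In acetonitrile the conductor-like model raises the barrier by 0.9 kcal/mol and SMD raises it by 0.7 kcal/mol. In toluene the conductor-like model raises the barrier by 0.4 kcal/mol and SMD raises it by 0.4 kcal/mol: both count as about the same as in the gas phase. Acetonitrile and toluene leave the barrier about where the other does, 0.5 kcal/mol apart, both in the conductor-like model. By charge is meant the IAO charge. The labelled atoms are N1, O2 and C4 of the nitrone and C6 and C9 of cyclopropene; at them C4-C6 forms, O2-C9 forms, C4-N1 drops to a single bond and C6-C9 drops to a single bond. Signs aside, the labelled atoms bear 0.17 e less charge at the transition state than at the reactant end of the path. Of every 100 steps computed alike whose labelled atoms bear over 0.10 e less charge, signs aside, at the transition state, acetonitrile in the conductor-like model lowers the barrier in 31, leaves it about the same in 37 and raises it in 32: this step is one of the 32 with the higher barrier; in SMD acetonitrile raises this step's barrier.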